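Look with me at the atoms that take part in `C/[CH:1]=[CH:2]/[CH-:9][N+:7]#[C:3]C(F)F>>C[C@H:1]1[CH:2]=[CH:9][N:7]=[C:3]1C(F)F`. What sits on them? C1 carries a methyl group and is joined by a double bond to C2. C3 carries the difluoromethyl group and is joined by a triple bond to N7. N7 bears the formal positive charge, and its other neighbour, C9, bears the formal negative charge. What has to change? C3-C1 forms, C2-C1 drops to a single bond, C3-N7 drops to a double bond, and C9-C2 rises to a double bond. The drawn product holds a five-membered ring.

The step drawn here, read from left to right, is a 1,5-electrocyclisation of a C-vinyl nitrile ylide.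

So how high is the barrier, and which number do you quote? Does it move when you change the kind of energy, or the level? Unless something else is named, barriers are counted from the reactant at its lowest located minimum and given in electronic energy, in the gas phase, at ωB97M-V/def2-TZVP//B3LYP-D3(BJ)/def2-SVP. On that footing, the calculation finds a barrier that comes to 10.3 kcal/mol in electronic energy above the reactant at its lowest located minimum at ωB97M-V/def2-TZVP//B3LYP-D3(BJ)/def2-SVP in the gas phase.

Now walk through the kinds of energy. Zero-point energy is the energy of vibration that a molecule keeps even at absolute zero. With that term included, you read a barrier that comes to 10.0 kcal/mol in electronic energy with zero-point energy above the reactant at its lowest located minimum at ωB97M-V/def2-TZVP//B3LYP-D3(BJ)/def2-SVP in the gas phase. Next comes enthalpy, and there you find a barrier that comes to 9.3 kcal/mol in enthalpy above the reactant at its lowest located minimum at ωB97M-V/def2-TZVP//B3LYP-D3(BJ)/def2-SVP in the gas phase. Free energy brings a barrier that comes to 11.2 kcal/mol in free energy (harmonic, 1 atm) above the reactant at its lowest located minimum at ωB97M-V/def2-TZVP//B3LYP-D3(BJ)/def2-SVP in the gas phase. Change the treatment of the low modes, and you reach a barrier that comes to 10.8 kcal/mol in free energy (low modes after Grimme, 1 atm) above the reactant at its lowest located minimum at ωB97M-V/def2-TZVP//B3LYP-D3(BJ)/def2-SVP in the gas phase. And the standard state? The harmonic treatment shows a barrier that comes to 11.2 kcal/mol in free energy (harmonic, 1 M) above the reactant at its lowest located minimum at ωB97M-V/def2-TZVP//B3LYP-D3(BJ)/def2-SVP in the gas phase. The treatment of the low modes after Grimme shows a barrier that comes to 10.8 kcal/mol in free energy (low modes after Grimme, 1 M) above the reactant at its lowest located minimum at ωB97M-V/def2-TZVP//B3LYP-D3(BJ)/def2-SVP in the gas phase.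

What about the level of theory? Here you hold the geometries still: keeping the structures of the saddle point and of the minima on both sides as B3LYP-D3(BJ)/def2-SVP gave them, the barrier in electronic energy above the reactant at its lowest located minimum in the gas phase is 12.1 kcal/mol at B3LYP-D3(BJ)/def2-SVP, 11.1 kcal/mol at B3LYP-D3(BJ)/6-31G(d), 11.6 kcal/mol at PBE0-D3(BJ)/def2-SVP, 11.8 kcal/mol at PBE0-D3(BJ)/def2-TZVP and 10.3 kcal/mol at ωB97M-V/def2-TZVP. Keep the functional and swap the basis set: set against B3LYP-D3(BJ)/def2-SVP, B3LYP-D3(BJ)/6-31G(d)//B3LYP-D3(BJ)/def2-SVP moves the barrier, counted from the reactant at its lowest located minimum, by 1.0 kcal/mol: the two values count as about the same; both barriers are in electronic energy in the gas phase. Swap the functional: set against B3LYP-D3(BJ)/def2-SVP, PBE0-D3(BJ)/def2-SVP//B3LYP-D3(BJ)/def2-SVP moves the barrier, counted from the reactant at its lowest located minimum, by 0.5 kcal/mol: the two values count as about the same; both barriers are in electronic energy in the gas phase. Swap the basis set as well: set against B3LYP-D3(BJ)/def2-SVP, PBE0-D3(BJ)/def2-TZVP//B3LYP-D3(BJ)/def2-SVP moves the barrier, counted from the reactant at its lowest located minimum, by 0.3 kcal/mol: the two values count as about the same; both barriers are in electronic energy in the gas phase.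

Where does the step lead? The path has a reaction energy that comes to -41.6 kcal/mol in electronic energy between the minima at the two ends of the path at B3LYP-D3(BJ)/def2-SVP in the gas phase. It also has a reaction energy that comes to -49.4 kcal/mol in electronic energy between the minima at the two ends of the path at ωB97M-V/def2-TZVP//B3LYP-D3(BJ)/def2-SVP in the gas phase.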